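`COC(=O)c1cccc(-[n:4]2[n:1][c:5](C)[o:8][c:6]2=O)c1`

Start with the ring and what hangs on it, the way you would read any substrate before planning a reaction. The starting material has a five-membered ring made of N4, N1, C5, O8 and C6. N4 carries the aryl group, a six-membered carbon ring with a methyl ester meta to N4. N1 has no substituent and is bonded to N4 and C5. C5 carries a methyl group and is double-bonded to N1. O8 bridges C5 and C6. C6 is the ring carbonyl carbon, bonded to N4, to O8 and to its exocyclic oxygen, so it has three heteroatoms around it.

The reaction as drawn is `COC(=O)c1cccc(-[n:4]2[n:1][c:5](C)[o:8][c:6]2=O)c1>>COC(=O)c1cccc([N-:4][N+:1]#[C:5]C)c1.O=[C:6]=[O:8]`.

Reading across the arrow, the ring comes apart at two places: C5-O8 breaks and N4-C6 breaks. C6 leaves with both of its oxygens as carbon dioxide, and C6-O8 rises to a double bond. The other fragment keeps the aryl group on N4, and its heavy-atom chain runs from N4 to N1 to C5, with the methyl group at the end. In that fragment C5-N1 rises to a triple bond. The drawing puts a negative formal charge on N4 and a positive one on N1, so the product is neutral overall. N1-N4 is drawn as a single bond on both sides of the arrow. No bond of the ester group or the methyl group changes in the drawing, and the aryl ring stays as it was. A chemist planning to use this ring as a source of that fragment has one practical question: how high is the saddle point between the ring and the two products?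

No structure was relaxed in a solvent: each number there rests on single points at the gas-phase geometries and is set against the gas phase; energies are electronic, at B3LYP-D3(BJ)/def2-SVP, the barrier counted from the minimum at the reactant end of the path; 0.5 kcal/mol or less counts as about the same.

For this loss of carbon dioxide, the calculation finds a barrier of 53.4 kcal/mol in the gas phase.

For acetonitrile, the conductor-like model lowers the barrier by 3.9 kcal/mol; SMD lowers it by 3.7 kcal/mol.

For toluene, the conductor-like model lowers the barrier by 2.1 kcal/mol; SMD lowers it by 2.0 kcal/mol.

In the conductor-like model the barrier comes out 1.8 kcal/mol lower in acetonitrile than in toluene.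

The charges are IAO charges.

The labelled atoms are the ring atoms N4, N1, C5, O8 and C6 as drawn, and the bonds that change at them are C5-O8 and N4-C6, which break, and C5-N1, C6-O8 and N1-N4, whose bond orders change.

The labelled atoms bear about as much charge, whatever its sign, at the transition state as at the reactant end of the path.

Of every 100 steps computed alike whose labelled atoms bear about as much charge, signs aside, at the transition state, acetonitrile in the conductor-like model lowers the barrier in 46, leaves it about the same in 36 and raises it in 18: this step is one of the 46 with the lower barrier; in SMD acetonitrile lowers this step's barrier.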